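In `COC[C:8]1=[CH:1][O:3][C:7]1(C)C>>COC[C:8]([CH:1]=[O:3])=[C:7](C)C`, two methyl groups sit on C7 and a methoxymethyl group sits on its neighbour C8, with a methylene carbon between C8 and the methoxy oxygen. C1 carries one hydrogen, and C7 and C8 carry none. The starting material is a small ring of four atoms, three carbons and one oxygen, with one carbon-carbon double bond. That double bond joins C1 to C8, and the ring oxygen O3 is bonded to C1 and to C7, the carbon with the two methyl groups. The reaction is a ring opening with no partner: one molecule goes in and one comes out. The O3-C7 bond breaks and the ring becomes an open chain. O3-C1 rises to a double bond, and C1 is now an aldehyde carbon. C1-C8 drops to a single bond. C8-C7 rises to a double bond, the new carbon-carbon double bond of the product.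

58 reactions that we have computed ourselves make up a card (a summary in numbers, counted over reactions of one class) of this reaction's class: each is, as drawn, a four-electron ring opening of a 2H-oxete; these reactions all start from 2H-oxete, 3-methyl-2H-oxete, or a 2,2-dimethyl-2H-oxete with a group at position 3. The level is ωB97M-V/def2-TZVP//B3LYP-D3(BJ)/def2-SVP in the gas phase, the energies are electronic, and a barrier counts from the minimum at the reactant end of the path. The card's barriers have a median of 27.9 kcal/mol; eight of ten lie between 25.6 kcal/mol and 30.1 kcal/mol. For a member left out, the estimate by the others' median lies 1.4 kcal/mol from its calculated barrier on the mean; it comes within two kcal/mol for 76% of the members. For this reaction the estimate, the median of the other members, is 28.0 kcal/mol. For this reaction the calculation gives a barrier of 27.6 kcal/mol. Held against the range that eight in ten of the card's barriers fill, this barrier lies inside it. The estimate is 0.4 kcal/mol too high; this miss is smaller than the card's mean error, 1.4 kcal/mol. At the saddle point, O3-C7 spans 2.06 Å to 2.12 Å over the card's middle eight tenths, is estimated at 2.09 Å and calculated at 2.09 Å.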